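`[CH3:8][OH:7].C/[N:6]=[CH:2]/c1ccccc1Cl`

Start with what sits on the reacting atoms, as you can read it from the drawing. In the alcohol, C8 carries three hydrogens, H8 among them, and is joined to O7, which carries H7. In the imine, C2 carries one hydrogen and a phenyl ring with chlorine at the ortho position, and N6 carries a methyl group. Here is the step: `[CH3:8][OH:7].C/[N:6]=[CH:2]/c1ccccc1Cl>>[CH2:8]=[O:7].C[NH:6][CH2:2]c1ccccc1Cl`. As drawn, from left to right, this step is an uncatalysed transfer of two hydrogens from an alcohol to an imine.

What has to change? H8 leaves C8 for C2, and H7 leaves O7 for N6. So H8-C8 and O7-H7 break, and H8-C2 and H7-N6 form. C8-O7 rises to a double bond, and C2-N6 drops to a single bond.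

What would you expect from these structures alone? The forecaster reasoned that H7 on the electronegative oxygen would pass easily to the lone pair of N6. The forecaster argued that carrying H8 from one carbon to another would be the costly part. The forecaster expected H7-N6 to change before H8-C2 for that reason. The forecaster pictured the two transfers coupled through a single saddle point, so the bonds should change in one stage. The forecaster judged the step close to neutral in energy, so the transition state should be central. The forecaster inferred its estimate of the barrier from two neutral partners reacting with no catalyst, acid or metal.

Now walk the path, and fix the terms: barriers are counted from the complex of the two partners; unless something else is named they are given in electronic energy, in the gas phase, at B3LYP-D3(BJ)/def2-SVP. The bond orders are of Wiberg's kind, in the IAO basis and the charges are IAO charges.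

Watch the bonds to H7 and H8: at 26% of the stretch of the path in which the bonds change the electronic energy at B3LYP-D3(BJ)/def2-SVP in the gas phase is 27.0 kcal/mol above the complex of the two partners, with H8-C2 at 1.70 Å (bond order 0.14), H7-N6 at 1.32 Å (0.36), H8-C8 at 1.16 Å (0.79), O7-H7 at 1.16 Å (0.53).

Do the two hydrogens move together or one after the other? The blind forecast that H7-N6 would change before H8-C2 along the path holds: along the path H8-C2 lags behind H7-N6. In numbers, H7-N6 reaches half of its change at 33% of the stretch of the path in which the bonds change, and H8-C2 reaches half of its change at 51% of that stretch. And what of H8-C8? Along the path H7-N6 changes before H8-C8. H8-C8 reaches half of its change at 50% of the stretch of the path in which the bonds change.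

Where does the transition state lie? The transition state lies at 44% of that stretch. The blind forecast that the transition state would be central holds: judged by how far the bond changes have come at the transition state, 54% on average (under 40% early, over 60% late), the transition state is central; the per cent of the stretch says where it lies on the way, which is another measure.

How high is that saddle point? The calculation gives a barrier in electronic energy above the complex of the two partners at ωB97M-V/def2-TZVP//B3LYP-D3(BJ)/def2-SVP in the gas phase that comes to 38.2 kcal/mol. The path's own profile has a barrier in electronic energy above the complex of the two partners at B3LYP-D3(BJ)/def2-SVP in the gas phase that comes to 33.5 kcal/mol. The blind forecast of 37.0 kcal/mol for the barrier in electronic energy above the complex of the two partners at B3LYP-D3(BJ)/def2-SVP in the gas phase was 3.5 kcal/mol too high.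

What about the shape of the path as a whole? The blind forecast that the path would run in one stage holds: along the path the bonds change in one stage.

Now return to H8-C8 and O7-H7, and read them beside H8-C2 and H7-N6: at 77% of the stretch of the path in which the bonds change the electronic energy at B3LYP-D3(BJ)/def2-SVP in the gas phase is 20.0 kcal/mol above the complex of the two partners, with H8-C2 at 1.14 Å (bond order 0.79), H7-N6 at 1.02 Å (0.82), H8-C8 at 1.73 Å (0.12), O7-H7 at 1.69 Å (0.08).

At 77% of that stretch the path is not yet at its end: the energy there lies 12.5 kcal/mol above the minimum at the product end of the path. The step comes with a 7.5 kcal/mol reaction energy in electronic energy between the minima at the two ends of the path at B3LYP-D3(BJ)/def2-SVP in the gas phase.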